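Bonds to make in `C[CH:3]=[N+:6]=[N-:9].N#CC[N:2]=[CH2:7]>>C[C@@H:3]1[N:6]=[N:9][N:2](CC#N)[CH2:7]1`: C3-C7 and N9-N2. C3-N6 drops to a single bond, and C7-N2 drops to a single bond as well. C3 is the diazo carbon, carrying a methyl group and a hydrogen; N6 stands in the middle of the chain and N9 at its end. N2 is the imine nitrogen, carrying a methylene that bears the cyano group, and C7 is the methylene end of the imine. Joining C3 to C7 and N9 to N2 links the two chains end to end, so a ring closes in the drawn product `C[C@H:3]1[CH2:7][N:2](CC#N)[N:9]=[N:6]1`, with C3, N6, N9, N2 and C7 as its members. The step drawn here, read from left to right, is a 1,3-dipolar cycloaddition of a diazo compound to an imine.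

The geometries come from B3LYP-D3(BJ)/def2-SVP: the saddle point and the minima on both sides were optimised there, and at the saddle point the reacting atoms form a ring of five atoms. Every other level is a single point on those geometries. How far does each level's barrier lie from the barrier of the level that found the geometry? How high is the barrier at each level? And what is the reaction energy, level by level? The setting, unless another is named: electronic energy, B3LYP-D3(BJ)/def2-SVP, the gas phase, with a barrier measured from the separated molecules.

Shifts before barriers. For the first single point, from B3LYP-D3(BJ)/def2-SVP to B3LYP-D3(BJ)/def2-TZVP//B3LYP-D3(BJ)/def2-SVP the barrier, counted from the separated molecules, rises by 2.2 kcal/mol; both barriers are in electronic energy in the gas phase. For the second, from B3LYP-D3(BJ)/def2-SVP to M06-2X/6-311+G(d,p)//B3LYP-D3(BJ)/def2-SVP the barrier, counted from the separated molecules, rises by 1.9 kcal/mol; both barriers are in electronic energy in the gas phase. For the third, from B3LYP-D3(BJ)/def2-SVP to PBE0-D3(BJ)/def2-SVP//B3LYP-D3(BJ)/def2-SVP the barrier, counted from the separated molecules, falls by 1.1 kcal/mol; both barriers are in electronic energy in the gas phase. And for the fourth, from B3LYP-D3(BJ)/def2-SVP to ωB97X-D/def2-TZVP//B3LYP-D3(BJ)/def2-SVP the barrier, counted from the separated molecules, rises by 4.6 kcal/mol; both barriers are in electronic energy in the gas phase.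

Now the barriers themselves, in that same order of levels, with the geometry's own level in front. With the saddle point and the minima on both sides kept as optimised at B3LYP-D3(BJ)/def2-SVP, the barrier in electronic energy above the separated molecules in the gas phase comes to 7.4 kcal/mol at B3LYP-D3(BJ)/def2-SVP, 9.6 kcal/mol at B3LYP-D3(BJ)/def2-TZVP, 9.3 kcal/mol at M06-2X/6-311+G(d,p), 6.3 kcal/mol at PBE0-D3(BJ)/def2-SVP and 12.0 kcal/mol at ωB97X-D/def2-TZVP.

Last come the reaction energies, in the same order again. The geometry's own level has a -30.7 kcal/mol reaction energy between the separate, relaxed molecules of the two sides, in electronic energy at B3LYP-D3(BJ)/def2-SVP in the gas phase. The first single point brings a -25.1 kcal/mol reaction energy between the separate, relaxed molecules of the two sides, in electronic energy at B3LYP-D3(BJ)/def2-TZVP//B3LYP-D3(BJ)/def2-SVP in the gas phase. The second has a -32.1 kcal/mol reaction energy between the separate, relaxed molecules of the two sides, in electronic energy at M06-2X/6-311+G(d,p)//B3LYP-D3(BJ)/def2-SVP in the gas phase. The third brings a -39.3 kcal/mol reaction energy between the separate, relaxed molecules of the two sides, in electronic energy at PBE0-D3(BJ)/def2-SVP//B3LYP-D3(BJ)/def2-SVP in the gas phase. The fourth has a -31.9 kcal/mol reaction energy between the separate, relaxed molecules of the two sides, in electronic energy at ωB97X-D/def2-TZVP//B3LYP-D3(BJ)/def2-SVP in the gas phase.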